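`C[C:3](=O)[O:4]/[CH:2]=[N:5]/c1cccc(C#N)c1`

An acetyl group sits on O4 and a meta-cyanophenyl group on N5, and these two atoms flank C2, which carries one hydrogen, in the step `C[C:3](=O)[O:4]/[CH:2]=[N:5]/c1cccc(C#N)c1>>C[C:3](=O)[N:5](c1cccc(C#N)c1)[CH:2]=[O:4]`. The step drawn here, read from left to right, is a Mumm rearrangement. The reactant is an open chain running from the methyl group through C3, O4, C2 and N5 to the benzene ring. C3 is a carbonyl carbon: it bears the methyl group and a doubly bonded oxygen that has no label, and its remaining bond goes to O4. O4 is a singly bonded oxygen linking C3 to C2. C2 is the carbon of a carbon-nitrogen double bond, and its other two bonds go to O4 and to hydrogen. N5 is doubly bonded to C2 and singly bonded to a ring carbon, and it has no bond to C3 in the reactant. Two atoms, O4 and C2, separate C3 from N5 along the chain. The cyano group stands on the ring, meta to the carbon that bears N5, and lies outside the labelled atoms. The ring, the cyano group, the methyl group and the unlabelled carbonyl oxygen are drawn alike on both sides of the arrow, and neither molecule bears a formal charge. Four bonds change between the two structures. O4-C3 breaks, and the new bond N5-C3 forms. C2-O4 rises to a double bond, and C2-N5 drops to a single bond. In the product, N5 bears three carbon groups: the acetyl group, the aryl ring and a formyl group, whose carbonyl oxygen is O4 and whose carbon C2 keeps its hydrogen. Geometries from B3LYP-D3(BJ)/def2-SVP; on them electronic energies in the gas phase, barriers from the reactant at its lowest located minimum. The barrier of this step: 18.7 kcal/mol at B3LYP-D3(BJ)/def2-SVP; 21.2 kcal/mol at ωB97M-V/def2-TZVP; the move, +2.5 kcal/mol. The class's own record, 110 steps computed alike: a median move of +1.9 kcal/mol, eight of ten from +0.8 kcal/mol to +2.7 kcal/mol: this step lies inside that span. The barrier at B3LYP-D3(BJ)/def2-SVP with the class's median added came within 1.1 kcal/mol of the barrier at ωB97M-V/def2-TZVP in eight of ten or more of these steps: allow for as much on a next step of the class. This step's own sum, 20.6 kcal/mol, misses its barrier at ωB97M-V/def2-TZVP by 0.6 kcal/mol: within the allowance; without the median added the miss is 2.5 kcal/mol; this step is one of the 110 steps counted.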